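`C[C:5](C)=[N+:2]=[N-:3].CC[C:7]#[C:8]C`

Two bonds have to be made: C5-C8 and N3-C7. As drawn, no bond has to be broken outright. I write the whole step down: `C[C:5](C)=[N+:2]=[N-:3].CC[C:7]#[C:8]C>>CC[C:7]1=[C:8](C)[C:5](C)(C)[N:2]=[N:3]1`.

I take the structures one at a time. The diazo compound is `C[C:5](C)=[N+:2]=[N-:3]`. C5 carries two methyl groups and is double-bonded to N2. N2 carries the formal positive charge. N3 is the terminal atom and carries the formal negative charge. The alkyne is `CC[C:7]#[C:8]C`. C7 and C8 are joined by a triple bond. C7 carries an ethyl group, and C8 carries a methyl group.

Now the other side of the arrow: `CC[C:7]1=[C:8](C)[C:5](C)(C)[N:2]=[N:3]1`. Its ring has five atoms: C5, N2, N3, C7 and C8. C5 keeps both methyl groups and is now bonded to C8 and to N2. N3 is now bonded to C7. So the new bonds link C5 to the carbon with the methyl group and N3 to the carbon with the ethyl group. C5-N2 drops to a single bond. C8-C7 goes from a triple bond to a double bond. The formal charges on N2 and N3 are gone from the drawing.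

The step drawn here, read from left to right, is a 1,3-dipolar cycloaddition of a diazo compound to an alkyne.

That settles my map of the atoms. Now I walk the path from the reactant end, and I fix my terms for it: here the level is B3LYP-D3(BJ)/def2-SVP in the gas phase, energies are told in electronic energy and a barrier is measured from the complex of the two partners, save where something else is named. Bond orders are Wiberg bond orders in the IAO basis and charges are IAO charges.

The atoms to look at are the two pairs, C5 with C8 and N3 with C7. 25% of the way along the stretch of the path in which the bonds change, the electronic energy at B3LYP-D3(BJ)/def2-SVP in the gas phase lies 17.0 kcal/mol above the complex of the two partners; C5-C8 measures 2.40 Å (bond order 0.20), N3-C7 measures 2.35 Å (0.19).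

Where does the transition state lie? The transition state comes at 32% of the stretch of the path in which the bonds change.

How high is it? The climb comes out as a barrier that comes to 17.5 kcal/mol in electronic energy above the complex of the two partners at B3LYP-D3(BJ)/def2-SVP in the gas phase, with a barrier that comes to 19.0 kcal/mol in electronic energy above the complex of the two partners at ωB97M-V/def2-TZVP//B3LYP-D3(BJ)/def2-SVP in the gas phase beside it.

How far have the two forming bonds come at the transition state? The two forming bonds have made 25% of their change in bond order at the transition state, on average: by that measure (under 40% early, over 60% late) it is early; where it lies on the way, in per cent of the stretch, is another measure.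

The path has a single stage.

Now I turn to the other side of the transition state and look again at C5-C8 and N3-C7. 97% of the way along the stretch of the path in which the bonds change, the electronic energy at B3LYP-D3(BJ)/def2-SVP in the gas phase lies 35.0 kcal/mol below the complex of the two partners; C5-C8 measures 1.60 Å (bond order 0.95), N3-C7 measures 1.57 Å (0.97).

At 97% of that stretch the path is not yet at its end: the energy there lies 13.8 kcal/mol above the minimum at the product end of the path. The calculation finds a reaction energy of -48.8 kcal/mol in electronic energy between the minima at the two ends of the path at B3LYP-D3(BJ)/def2-SVP in the gas phase.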